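How high is the barrier for this boron shift, when one saddle point can be quoted as several different numbers?

Start with the drawing: `CO[B:2](OC)[C:5](C)(C)[C:9](CC#N)=[O:4]>>CO[B:2](OC)[O:4][C:9](CC#N)=[C:5](C)C`. Boron B2 carries two methoxy groups and is bonded to C5. C5 also carries two methyl groups and is bonded to the carbonyl carbon C9. C9 holds the oxygen O4 and a cyanomethyl group. Reading across, B2-O4 forms, B2-C5 breaks, C5-C9 rises to a double bond and C9-O4 drops to a single bond.

The step drawn here, read from left to right, is a 1,3-shift of boron from carbon to oxygen in an alpha-boryl ketone.

Before any calculation, a forecaster looked at these structures. The forecaster reasoned that the new boron-oxygen bond would be much stronger than the lost boron-carbon bond. It expected the step to run downhill, and it thought the lost carbonyl double bond would hold the gain back. The forecaster argued that the two methoxy groups would reduce the Lewis acidity of boron. The forecaster reasoned that the quaternary C5 would weaken the breaking bond and help the shift along.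

Now we need an energy, so let us fix our terms. What follows is electronic energy at ωB97M-V/def2-TZVP on geometries from B3LYP-D3(BJ)/def2-SVP in the gas phase, with each barrier counted from the reactant at its lowest located minimum, wherever nothing else is named. The calculation gives a barrier of 27.4 kcal/mol in electronic energy above the reactant at its lowest located minimum at ωB97M-V/def2-TZVP//B3LYP-D3(BJ)/def2-SVP in the gas phase. The blind forecast of 24.0 kcal/mol for the barrier in electronic energy above the reactant at its lowest located minimum at ωB97M-V/def2-TZVP//B3LYP-D3(BJ)/def2-SVP in the gas phase came out 3.4 kcal/mol too low.

Keep the saddle point and change the kind of energy. Next comes a barrier of 25.7 kcal/mol in electronic energy with zero-point energy above the reactant at its lowest located minimum at ωB97M-V/def2-TZVP//B3LYP-D3(BJ)/def2-SVP in the gas phase. The enthalpy of activation is the enthalpy difference between the saddle point and the reactant, which means electronic energy plus zero-point energy plus the thermal energy of motion. That quantity appears as a barrier of 25.5 kcal/mol in enthalpy above the reactant at its lowest located minimum at ωB97M-V/def2-TZVP//B3LYP-D3(BJ)/def2-SVP in the gas phase. Harmonic vibrations give a barrier of 26.0 kcal/mol in free energy (harmonic, 1 atm) above the reactant at its lowest located minimum at ωB97M-V/def2-TZVP//B3LYP-D3(BJ)/def2-SVP in the gas phase. Treating the low modes after Grimme gives a barrier of 25.8 kcal/mol in free energy (low modes after Grimme, 1 atm) above the reactant at its lowest located minimum at ωB97M-V/def2-TZVP//B3LYP-D3(BJ)/def2-SVP in the gas phase. Moving the standard state brings a barrier of 26.0 kcal/mol in free energy (harmonic, 1 M) above the reactant at its lowest located minimum at ωB97M-V/def2-TZVP//B3LYP-D3(BJ)/def2-SVP in the gas phase and a barrier of 25.8 kcal/mol in free energy (low modes after Grimme, 1 M) above the reactant at its lowest located minimum at ωB97M-V/def2-TZVP//B3LYP-D3(BJ)/def2-SVP in the gas phase.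

Now keep the geometries and change the method. The barrier in electronic energy above the reactant at its lowest located minimum in the gas phase, always with the saddle point and the minima on both sides as optimised at B3LYP-D3(BJ)/def2-SVP, comes to 29.1 kcal/mol at B3LYP-D3(BJ)/def2-SVP, 25.5 kcal/mol at PBE0-D3(BJ)/def2-SVP, 26.5 kcal/mol at PBE0-D3(BJ)/def2-TZVP, 28.9 kcal/mol at ωB97X-D/def2-TZVP and 27.4 kcal/mol at ωB97M-V/def2-TZVP. Each can be set against the level that produced the geometries. From B3LYP-D3(BJ)/def2-SVP to PBE0-D3(BJ)/def2-SVP//B3LYP-D3(BJ)/def2-SVP the barrier, counted from the reactant at its lowest located minimum, falls by 3.6 kcal/mol; both barriers are in electronic energy in the gas phase. Staying with that functional, from B3LYP-D3(BJ)/def2-SVP to PBE0-D3(BJ)/def2-TZVP//B3LYP-D3(BJ)/def2-SVP the barrier, counted from the reactant at its lowest located minimum, falls by 2.6 kcal/mol; both barriers are in electronic energy in the gas phase. A third comparison completes the set: from B3LYP-D3(BJ)/def2-SVP to ωB97X-D/def2-TZVP//B3LYP-D3(BJ)/def2-SVP the barrier, counted from the reactant at its lowest located minimum, moves by 0.2 kcal/mol: the two values count as about the same; both barriers are in electronic energy in the gas phase.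

Continuum solvent comes at the end. At B3LYP-D3(BJ)/def2-SVP, in electronic energy, a conductor-like polarizable continuum model of acetonitrile in place of the gas phase moves the barrier, counted from the reactant at its lowest located minimum, by 0.3 kcal/mol: the two values count as about the same, and at B3LYP-D3(BJ)/def2-SVP, in electronic energy, the SMD (solvation model based on density) continuum model of acetonitrile in place of the gas phase moves the barrier, counted from the reactant at its lowest located minimum, by 0.3 kcal/mol: the two values count as about the same. Then, at B3LYP-D3(BJ)/def2-SVP, in electronic energy, a conductor-like polarizable continuum model of toluene in place of the gas phase moves the barrier, counted from the reactant at its lowest located minimum, by 0.2 kcal/mol: the two values count as about the same, and at B3LYP-D3(BJ)/def2-SVP, in electronic energy, the SMD (solvation model based on density) continuum model of toluene in place of the gas phase moves the barrier, counted from the reactant at its lowest located minimum, by 0.1 kcal/mol: the two values count as about the same.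

Where does the step lead? The step shows a reaction energy of -20.7 kcal/mol in electronic energy between the minima at the two ends of the path at B3LYP-D3(BJ)/def2-SVP in the gas phase. The path shows a reaction energy of -19.0 kcal/mol in electronic energy between the minima at the two ends of the path at ωB97M-V/def2-TZVP//B3LYP-D3(BJ)/def2-SVP in the gas phase. The two species have a reaction energy of -17.2 kcal/mol in electronic energy between the reactant and the product, each at its lowest located minimum at ωB97M-V/def2-TZVP//B3LYP-D3(BJ)/def2-SVP in the gas phase. The blind forecast of -15.0 kcal/mol for the reaction energy in electronic energy between the reactant and the product, each at its lowest located minimum at ωB97M-V/def2-TZVP//B3LYP-D3(BJ)/def2-SVP in the gas phase came out 2.2 kcal/mol too high.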